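Which bonds have to be made and broken in `C[C:6]#[N+:1][CH2-:5].C[C:3]#[C:4]C1CCCC1>>C[C:6]1=[N:1][CH2:5][C:3](C)=[C:4]1C1CCCC1`? The step drawn here, read from left to right, is a 1,3-dipolar cycloaddition of a nitrile ylide to an alkyne. Two bonds form, C6-C4 and C5-C3, and the drawing shows none that breaks. What are the two molecules? Take `[CH2-:5][N+:1]#[C:6]C`: N1 stands between C6 and C5 and bears the formal positive charge. C6 carries a methyl group and shares a triple bond with N1, while C5 is a methylene end with the formal negative charge. Now take `C[C:3]#[C:4]C1CCCC1`, an alkyne whose two triple-bonded carbons each carry one group: C3 has a methyl group and C4 has a cyclopentyl group. What is new in `C[C:6]1=[N:1][CH2:5][C:3](C)=[C:4]1C1CCCC1`? You now have a neutral five-membered ring made of C6, N1, C5, C3 and C4. The triple bond between N1 and C6 is a double bond in this ring, and the one between C3 and C4 is a double bond too. C5 is now a ring methylene bonded to N1 and C3. Electronic energies in the gas phase, barriers from the separated molecules; both levels on geometries from B3LYP-D3(BJ)/def2-SVP. This step's barrier reads 8.0 kcal/mol at B3LYP-D3(BJ)/def2-SVP and 9.9 kcal/mol at B3LYP-D3(BJ)/def2-TZVP, a move by +1.9 kcal/mol. In its class the 415 steps computed alike have a median move of +1.6 kcal/mol; the middle eight tenths reach from +1.3 kcal/mol to +2.2 kcal/mol: this step lies inside that span. To estimate the barrier at B3LYP-D3(BJ)/def2-TZVP of a next step computed alike, take its barrier at B3LYP-D3(BJ)/def2-SVP, add the median of the class and keep 0.6 kcal/mol as allowance; eight of ten or more of the counted steps lay inside. Taken as it is, this step's barrier at B3LYP-D3(BJ)/def2-SVP misses the one at B3LYP-D3(BJ)/def2-TZVP by 1.9 kcal/mol; the sum with the median is 9.6 kcal/mol, 0.3 kcal/mol the distance left: within the allowance. This step is itself among the 415 steps counted.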